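What actually happens to the bonds when `COC(OC)[C@H:5]1[CH2:8][CH:7]=[N:3]1>>COC(OC)/[CH:5]=[N:3]\[CH:7]=[CH2:8]` runs, and what does it cost?

Let's go through it from the drawing. One bond breaks outright: C8-C5. No new bond forms between atoms that were unconnected. The other changes are changes of order: C8-C7 rises to a double bond, N3-C5 rises to a double bond, and C7-N3 drops to a single bond. The step drawn here, read from left to right, is a four-electron ring opening of a 1-azetine.

Now look at what stands around those atoms. The reactant is a four-membered ring. Going round it, you meet C5, C8, C7 and N3. C5 carries one hydrogen and the dimethoxymethyl group, C8 is a methylene, and C7 carries one hydrogen. The dimethoxymethyl group stays on C5 throughout, and that atom is one end of the bond that breaks.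

That leaves some open questions. How long is the breaking bond at the saddle point? How far has each bond travelled there? Does charge collect at either end of the breaking bond? And how high is the climb?

Take the length. The calculation has C8-C5 measuring 1.56 Å at the reactant end of the path and C8-C5 measuring 2.14 Å at the transition state.

For the progress of each bond we need a scale, and here the charges are IAO charges and the bond orders are of Wiberg's kind, in the IAO basis, at B3LYP-D3(BJ)/def2-SVP. The breaking bond has a C8-C5 bond order of 0.55 at the transition state, and C8-C5 has made 47% of its change in bond order. Around the ring, the same structure carries a C8-C7 bond order of 1.36, an N3-C5 bond order of 1.35 and a C7-N3 bond order of 1.57.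

Where does that put the saddle point between reactant and product? The transition state is central, and the path has a single stage.

As for the two ends of the breaking bond, C8 carries -0.29 e on C8 at the reactant end of the path and -0.34 e on C8 at the transition state. Its partner C5 has 0.00 e on C5 at the reactant end of the path and 0.03 e on C5 at the transition state.

Now for the cost. Here barriers are counted from the reactant at its lowest located minimum; unless something else is named they are given in electronic energy, in the gas phase, at ωB97M-V/def2-TZVP//B3LYP-D3(BJ)/def2-SVP. The ring opening needs a barrier in electronic energy above the reactant at its lowest located minimum at ωB97M-V/def2-TZVP//B3LYP-D3(BJ)/def2-SVP in the gas phase that comes to 41.1 kcal/mol.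

Where does the step end? The open chain, with C5 doubly bonded to N3 and C7 doubly bonded to C8, lies at a reaction energy in electronic energy between the separate, relaxed molecules of the two sides at ωB97M-V/def2-TZVP//B3LYP-D3(BJ)/def2-SVP in the gas phase that comes to 1.3 kcal/mol.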